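`C[c:2]1[c:8](N)[cH:7][nH][cH:6]1`

Round the five-membered ring of the reactant, C2 carries a methyl group, its neighbour C8 carries an amino group, C7 and C6 carry one hydrogen each, and the ring nitrogen, which also bears a hydrogen, stands between C7 and C6. The step as drawn is `C[c:2]1[c:8](N)[cH:7][nH][cH:6]1>>C[C:2]1=[C:8](N)[CH:7]2N[CH:6]12`. In this step, as in every member of its class, a carbon-carbon bond forms, an aromatic carbon-carbon bond becomes a double bond, two aromatic carbon-carbon bonds become single bonds and two aromatic carbon-nitrogen bonds become single bonds; the members are steps that start from one molecule, all from two public data sets and recomputed here. Membership goes by the changing bonds and by which of them share an atom, not by what else the molecule bears; the largest member has 9 non-hydrogen atoms. The reactant is a pyrrole with its two substituents on the neighbouring carbons that have no bond to the ring nitrogen. The product is an isomer of it, with the same atoms joined in a bicyclic frame. C7 and C6, the two carbons bonded to the ring nitrogen, have no bond to each other in the reactant. C7-C6 forms between them and is the one new bond of the step; no bond breaks as drawn. C8-C7 drops to a single bond, C2-C6 drops to a single bond, and C8-C2 rises to a double bond. The new frame consists of two rings fused at C7-C6: a three-membered ring of C7, C6 and the nitrogen, and a four-membered ring of C7, C6, C2 and C8 that holds the double bond. The methyl and amino groups now stand on the two ends of that double bond, and C7 and C6 are ring-fusion carbons with one hydrogen each. Measured from the minimum at the reactant end of the path, the two barriers share one level, B3LYP-D3(BJ)/def2-SVP, which also gave geometries and harmonic frequencies; the gas counts as ideal, 1 atm, 298.15 K; in this class one molecule passes through the saddle point. From electronic to Gibbs free energy a barrier adds three changes: zero-point energy, thermal enthalpy, and entropy times minus the temperature. This step has an electronic barrier of 99.9 kcal/mol; in free energy it stands at 97.0 kcal/mol: a correction of -2.9 kcal/mol. One molecule keeps its translation and nearly all its rotation: the entropy term alone comes to -0.2 kcal/mol. 58 of this class's steps give a median correction of -1.8 kcal/mol; their middle four fifths span -2.8 kcal/mol to -0.9 kcal/mol; the step told here lies under that range. Taking 1.8 kcal/mol off the electronic barrier of each of these steps gave the one in free energy to within 1.0 kcal/mol in at least four cases in five: the margin to keep. Checked on this step itself: 98.1 kcal/mol from the rule, 97.0 kcal/mol from the calculation, a distance of 1.1 kcal/mol, outside the margin.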